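Start with the bonds that have to be made and broken, by the atom labels in `C[Si:2](C)(C)[C@@H:4]1[CH:5]=[CH:1][CH:8]=[C:7]1F>>C[Si:2](C)(C)[C@H:5]1[CH:4]=[C:7](F)[CH:8]=[CH:1]1`. The step drawn here, read from left to right, is a [1,5]-sigmatropic shift of a silyl group around a cyclopentadiene ring. One bond forms and one breaks, both at Si2: Si2-C5 forms and Si2-C4 breaks. Si2 is the silicon of a trimethylsilyl group, and its three methyl groups stay on it throughout. The reactant, `C[Si:2](C)(C)[C@@H:4]1[CH:5]=[CH:1][CH:8]=[C:7]1F`, is a five-membered carbon ring, which reads C4, C5, C1, C8, C7 and back to C4. C4 is its one saturated carbon, and it carries Si2 and one hydrogen. C5-C1 and C8-C7 are the two ring double bonds, and the single bond C1-C8 joins them. C5, C1 and C8 each carry one hydrogen. C7 carries the fluorine and is a ring neighbour of C4, as C5 is on the other side. The molecule is neutral, and C4 is its one stereocentre as drawn. In the same step, the ring bonds change as well. C4-C7 rises to a double bond and C1-C8 rises to a double bond, while C5-C1 drops to a single bond and C8-C7 drops to a single bond. What is new in the product, `C[Si:2](C)(C)[C@H:5]1[CH:4]=[C:7](F)[CH:8]=[CH:1]1`, is that C5 is the saturated carbon and stereocentre, bearing Si2 and its hydrogen, while C4 keeps its hydrogen and now stands between C5 and the fluorine-bearing C7. No bond to fluorine or to hydrogen changes.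

Gas phase, electronic energies, barriers from the reactant at its lowest located minimum; the geometries come from B3LYP-D3(BJ)/def2-SVP. The barrier of this step: 17.5 kcal/mol at B3LYP/def2-SVP; 16.8 kcal/mol at B3LYP-D3(BJ)/def2-SVP; the move, -0.7 kcal/mol. For that change the class's median is -0.4 kcal/mol over 212 steps computed alike; eight of ten lie between -1.1 kcal/mol and +0.4 kcal/mol; this step lies inside that span. A small median move, -0.4 kcal/mol: on a next step of this class computed alike allow for 0.8 kcal/mol around the barrier at B3LYP/def2-SVP with the median added: so near the sum came to the barrier at B3LYP-D3(BJ)/def2-SVP in eight of ten or more of these steps. Held against this step: the sum, 17.1 kcal/mol, lies 0.3 kcal/mol from the barrier at B3LYP-D3(BJ)/def2-SVP, 16.8 kcal/mol: inside the allowance.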